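What can I read off the structures of this step, and what reaction energy do I carry away from it?

Start with the drawing, `C[Si](C)(C)[C:10]([N-:6][N+:5]#[C:8]C)=[C:2](C)[CH3:3]>>C[Si](C)(C)/[C:10](=[N:6]/[N:5]=[CH:8]/C)[C:2](C)=[CH2:3]`, and with the groups on and next to the reacting atoms: C8 bears a methyl group, C3 is itself a methyl group on C2, C2 bears a second methyl group, and C10 next to it bears a trimethylsilyl group.

As drawn, from left to right, this step is a [1,6] shift of hydrogen from a methyl group, cis to the dipole on the far carbon of the vinyl group, to the nitrile carbon of an N-vinyl nitrile imine, giving an azine. This shift is one of two rival steps of this nitrile imine, and this calculation does not show it to beat the other, ring closure to a 4H-pyrazole.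

The left side is one neutral molecule with separated formal charges, plus on N5 and minus on N6, with C8 joined to N5 by a triple bond and C10 joined to C2 by a double bond. The right side is one neutral molecule with no formal charges at all. On the right, the H3-C8 bond is new and the H3-C3 bond is gone. C2-C3 rises to a double bond, and C3 becomes a methylene end. C2-C10 drops to a single bond. C10-N6 rises to a double bond. N5-C8 drops from a triple to a double bond.

Energies, geometries and harmonic frequencies alike come from B3LYP-D3(BJ)/def2-SVP, gas phase; the class is one in which one molecule becomes another; both reaction energies are taken between the reactant and the product, each at its lowest located minimum, the reactant side's energy being taken off the product side's; each species counts as an ideal gas at 1 atm, 298.15 K; what is called the entropy term is minus the temperature times the change of entropy: plus where entropy is lost, minus where it is gained. This step's reaction energy: -22.2 kcal/mol in electronic energy, -21.9 kcal/mol in free energy; the correction is +0.3 kcal/mol. +0.5 kcal/mol is the entropy term by itself: with the count of molecules unchanged, translation carries over and rotation nearly so; the rest of the correction, -0.2 kcal/mol, is zero-point energy and thermal enthalpy. Whatever the class, over 17,607 computed steps in which one molecule becomes another, the largest with 26 non-hydrogen atoms, the correction has a median of +0.1 kcal/mol, and four in five lie between -1.6 kcal/mol and +3.1 kcal/mol; for any such step of a class not counted here the rule by the count of molecules lets the electronic reaction energy stand as the estimate; margin 3.0 kcal/mol. For the 99 steps counted in this class alone the correction has a median of +1.4 kcal/mol and spans +0.6 kcal/mol to +2.5 kcal/mol in four cases of five; this step's own correction lies under that range. The class's rule gives a further step's reaction energy in free energy as its electronic reaction energy plus 1.4 kcal/mol, and its margin is 1.1 kcal/mol, and at least four in five of the counted corrections lie that near the median; it is the correction's spread that the margin measures: how accurate the reaction energy is at this level is another matter; 1.1 kcal/mol on a median correction of 1.4 kcal/mol: more than half: what the class adds for a further step is the direction of the correction more than a number. Here the rule by the count of molecules leaves -22.2 kcal/mol as it stands, and the calculation gives -21.9 kcal/mol: a gap of 0.3 kcal/mol, inside that rule's margin of 3.0 kcal/mol. By the class's median, -22.2 kcal/mol plus 1.4 kcal/mol, the estimate for this step is -20.8 kcal/mol: a gap of 1.1 kcal/mol to the computed -21.9 kcal/mol, inside the class's margin of 1.1 kcal/mol; on this step the rule by the count of molecules is the closer of the two; a step beyond the end of the class's range that lies nearer the median can still lie inside the class's margin, which is that range's longer side. On the same geometries the more reliable ωB97M-V/def2-TZVP gives this step an electronic reaction energy of -30.2 kcal/mol.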